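`CC(C)/[N:2]=[C:8](\C)[O:9][c:7]1ccccc1`

The bonds to be made and broken, C7-N2 and C7-O9, stand in the reaction as drawn: `CC(C)/[N:2]=[C:8](\C)[O:9][c:7]1ccccc1>>CC(C)[N:2]([C:8](C)=[O:9])[c:7]1ccccc1`. As drawn, from left to right, this step is a Chapman rearrangement.

The reactant is an imidate. Its carbon C8 bears a methyl group, a double bond to N2 and a single bond to O9. N2 bears that double bond and an isopropyl group, attached through the secondary carbon of the group, and it carries no hydrogen. O9 links C8 to C7, and C7 is the ring carbon at which a phenyl group is attached; the ring carries no substituent. As drawn, the isopropyl group and the methyl group stand on the same side of the C8-N2 double bond, and O9 stands on the opposite side from the isopropyl group. Neither structure bears a formal charge, and both sides of the reaction hold the same atoms: one molecule is the reactant, one molecule is the product, and nothing enters or leaves.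

The phenyl group changes its point of attachment. C7-O9 breaks, and C7-N2 forms. In the same step, O9-C8 rises to a double bond, and C8-N2 drops to a single bond. These four bonds join only the four atoms C7, N2, C8 and O9. The methyl group on C8, the isopropyl group on N2 and the remaining ring carbons keep the attachments they have in the reactant.

The product is a tertiary amide. New in it are the carbonyl group made up of C8 and O9 and the bond that joins the phenyl ring to nitrogen: N2 now bears three carbon atoms, namely C8, C7 and the isopropyl carbon, and O9 bears C8 alone.

Counted from the reactant at its lowest located minimum; in this class one molecule passes through the saddle point; all at B3LYP-D3(BJ)/def2-SVP, geometries and harmonic frequencies too, as an ideal gas at 298.15 K and 1 atm. A Gibbs free energy of activation adds to the electronic barrier the changes in zero-point energy, thermal enthalpy and, times minus the temperature, entropy. 40.7 kcal/mol in electronic energy, 41.0 kcal/mol in free energy: a correction of +0.3 kcal/mol. By itself the entropy term is +1.9 kcal/mol: on one molecule's way to the saddle point, translation and nearly all rotation stay as they were. 127 reactions of the class are counted: their median correction is -1.0 kcal/mol, and four of five run from -1.7 kcal/mol to -0.5 kcal/mol; here it lies over that range. For a further reaction of the class: its electronic barrier less 1.0 kcal/mol, margin 0.7 kcal/mol: enough in at least four of five counted reactions. Here: 39.7 kcal/mol with the median correction, 41.0 kcal/mol by the calculation: 1.3 kcal/mol apart, outside the margin.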